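In the labelled reaction `CC(C)[C:5](=[O:1])[CH:6]=[C:2]=[O:4].CO[C:10]#[CH:9]>>CO[c:10]1[o:1][c:5](C(C)C)[cH:6][c:2](=[O:4])[cH:9]1`, an isopropyl group sits on the carbonyl carbon C5 and a methoxy group sits on the alkyne carbon C10. The step drawn here, read from left to right, is a [4+2] cycloaddition of an alpha-oxoketene with an alkyne to a 4H-pyran-4-one. In the alpha-oxoketene `CC(C)[C:5](=[O:1])[CH:6]=[C:2]=[O:4]`, C5 is double-bonded to O1 and joined to C6, which bears one hydrogen; C6 is double-bonded to the ketene carbon C2, which is also double-bonded to O4. In the alkyne `[CH:9]#[C:10]OC`, C10 is triple-bonded to C9, which bears one hydrogen. The product `CO[c:10]1[cH:9][c:2](=[O:4])[cH:6][c:5](C(C)C)[o:1]1` contains a six-membered ring with one oxygen among its atoms. Two bonds are new on the product side: O1-C10 forms between the carbonyl oxygen and the methoxy-bearing carbon, and C2-C9 forms between the ketene carbon and the hydrogen-bearing alkyne carbon. No connection between two atoms is lost as drawn. O1-C5 drops to a single bond, and C6-C2 drops to a single bond. C5-C6 rises to a double bond. C10-C9 is a double bond in the product. C10 now carries O1 beside its methoxy group, and C9 is bonded to C2 beside its hydrogen.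
By reaction energy is meant the difference between the separate, relaxed molecules of the two sides; the comparison is of electronic energies in the gas phase; both levels are run on one set of geometries, from B3LYP-D3(BJ)/def2-SVP. This step's reaction energy reads -74.7 kcal/mol at B3LYP-D3(BJ)/def2-SVP and -66.9 kcal/mol at B3LYP-D3(BJ)/def2-TZVP: the reaction energy shifts by +7.8 kcal/mol. Over 277 counted steps of this class, the same change of level shifts the reaction energy by +7.7 kcal/mol in the median, by +7.0 kcal/mol to +8.8 kcal/mol in eight of ten; this step, one of those counted, lies inside that span. For a further step in this class, the reaction energy at B3LYP-D3(BJ)/def2-TZVP is estimated as the one at B3LYP-D3(BJ)/def2-SVP plus 7.7 kcal/mol, usually to within 1.1 kcal/mol, that span's farthest reach from its median; what the margin covers is the shift's spread among the counted steps, not the error of either level. This step by the rule: -74.7 kcal/mol plus 7.7 kcal/mol comes to -67.0 kcal/mol; the calculation at B3LYP-D3(BJ)/def2-TZVP has -66.9 kcal/mol, 0.1 kcal/mol away, inside the margin.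

How often such an estimate holds was counted on some computed cases of the class; for further cases it may hold less often.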